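Step to keep in my head: `c1c(cccc1C(=O)N[c:4]1c(cc([cH:6][cH:9]1)F)CC(O)=O)-c1cc(O[C@@H]2CCCNC2)c(Cl)cc1F.[CH3:8]>>C1CC[C@H](CN1)Oc1cc(c(cc1Cl)F)-c1cccc(C(=O)N[C:4]2[C@@H:9]([CH3:8])[CH:6]=C(C=C2CC(=O)O)F)c1`.

The forecaster pictured a carbon-centred radical attacking the ring at C9. It reasoned that C9 would turn tetrahedral and that the ring would lose its aromatic stabilisation. The unpaired electron should then spread over C4, C6 and the ring carbon between the fluorine-bearing and acid-bearing carbons.

The change drawn is an attack of a small carbon radical on a ring carbon of a six-membered aromatic ring.

The forecaster judged the methyl radical small, reactive and nearly neutral in polarity. It concluded that the addition should be moderately exothermic with an early transition state. The barrier was expected to come mainly from beginning to disrupt the aromatic ring, with the new bond offsetting part of it. The forecaster reasoned that the groups near C9 should bring the barrier slightly below that of an unactivated benzene ring. The amide nitrogen on C4 was expected to stabilise the radical centre there with its lone pair. The forecaster mistakenly thought the acetic acid chain should add a little further delocalisation, but the chain sits meta to C9 and is joined through a saturated carbon, so the unpaired electron does not spread into it. The fluorine was expected to have only a small inductive effect. The forecaster assumed easy access to C9 for so small a radical. It also reasoned that dispersion attraction from the large molecule should lower the energy. An early transition state should leave the forming C9-C8 bond long.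

Now the calculation. The origin of both energies and geometries is OrbMol v2, a neural network potential. From here on, the zero is the separated molecules, in gas-phase electronic energy.

The step comes with an 8.5 kcal/mol barrier. The blind guess of 7.5 kcal/mol for the barrier turned out 1.0 kcal/mol too low. For the step as a whole, note a reaction energy of -16.4 kcal/mol, between the isolated, relaxed molecules of both sides. The path began from a single starting conformer.

On to the geometry. C9 sits between C4 and C6 in the six-membered ring, and in the product it carries the new methyl group and one hydrogen. The ring bond to C4 shows C9-C4 at 1.39 Å at the reactant end, a C9-C4 distance of 1.41 Å at the saddle and a C9-C4 distance of 1.50 Å at the end of the path. The ring bond to C6 has C6-C9 at 1.39 Å at the path's reactant end, a C6-C9 distance of 1.41 Å in the transition structure and a C6-C9 distance of 1.50 Å at the path's end.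

Last comes the new bond. It shows C9-C8 of length 1.54 Å at the product end of the path and a C9-C8 distance of 2.17 Å at the transition state. The forecast of 2.28 Å for C9-C8 proved 0.11 Å too long. The potential stands in for ωB97M-V in def2-TZVPD. The energy of the separated reactants was raised by four tenths of a kcal/mol, to match DFT on steps of this kind.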